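`[CH:3]#[N+:4][NH-:6].Fc1cccc([CH:8]=[O:1])c1`

Five atoms form the ring where the bonds change: C3, N4, N6, C8 and O1. I write the step down as drawn: `[CH:3]#[N+:4][NH-:6].Fc1cccc([CH:8]=[O:1])c1>>Fc1cccc([C@H:8]2[NH:6][N:4]=[CH:3][O:1]2)c1`. I read the left side. C3 carries one hydrogen and a triple bond to N4. N4 bears the positive charge. N6 bears the negative charge and a hydrogen. In the other partner, C8 is double-bonded to O1 and sits on a ring that carries fluorine. Now the right side. C3-O1 and N6-C8 are new bonds, so two bonds form. C3-N4 is double as drawn. O1-C8 drops to a single bond. The step drawn here, read from left to right, is a 1,3-dipolar cycloaddition of a nitrile imine to a carbonyl group.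

How high is the saddle point between these two ends? In which kind of energy? Counted from where?

I fix my convention now. What follows is electronic energy at ωB97M-V/def2-TZVP on geometries from B3LYP-D3(BJ)/def2-SVP in the gas phase, with each barrier counted from the separated molecules, wherever nothing else is named. I start with the bare number. The saddle point stands at a barrier of 8.0 kcal/mol above the separated molecules, in electronic energy at ωB97M-V/def2-TZVP//B3LYP-D3(BJ)/def2-SVP in the gas phase.

Now I go through the kinds of energy, one at a time. Zero-point energy is my next term. That gives a barrier of 9.3 kcal/mol above the separated molecules, in electronic energy with zero-point energy at ωB97M-V/def2-TZVP//B3LYP-D3(BJ)/def2-SVP in the gas phase. The enthalpy of activation is the heat content of the saddle point minus that of the starting point. I write down a barrier of 8.7 kcal/mol above the separated molecules, in enthalpy at ωB97M-V/def2-TZVP//B3LYP-D3(BJ)/def2-SVP in the gas phase.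

Free energy comes next, harmonic at this stage. I commit to a barrier of 20.7 kcal/mol above the separated molecules, in free energy (harmonic, 1 atm) at ωB97M-V/def2-TZVP//B3LYP-D3(BJ)/def2-SVP in the gas phase. I change the treatment of the low modes and get a barrier of 21.4 kcal/mol above the separated molecules, in free energy (low modes after Grimme, 1 atm) at ωB97M-V/def2-TZVP//B3LYP-D3(BJ)/def2-SVP in the gas phase. The standard state is my last switch. The harmonic treatment now gives a barrier of 18.8 kcal/mol above the separated molecules, in free energy (harmonic, 1 M) at ωB97M-V/def2-TZVP//B3LYP-D3(BJ)/def2-SVP in the gas phase. The low modes after Grimme give a barrier of 19.5 kcal/mol above the separated molecules, in free energy (low modes after Grimme, 1 M) at ωB97M-V/def2-TZVP//B3LYP-D3(BJ)/def2-SVP in the gas phase.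

Now the zero of the count. I move it and read a barrier of 12.9 kcal/mol above the complex of the two partners, in electronic energy at ωB97M-V/def2-TZVP//B3LYP-D3(BJ)/def2-SVP in the gas phase. In free energy I read a barrier of 15.9 kcal/mol above the complex of the two partners, in free energy (harmonic, 1 M) at ωB97M-V/def2-TZVP//B3LYP-D3(BJ)/def2-SVP in the gas phase.

How far apart do the two zeros lie? I check that next. Counted from the complex of the two partners the barrier in electronic energy at B3LYP-D3(BJ)/def2-SVP in the gas phase is 6.5 kcal/mol higher than counted from the separated molecules. The depth of the complex is no sharp number here: in a double-zeta basis close partners borrow each other's basis functions, and that lowers both the complex and the transition state by a few kcal/mol against the separated molecules.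

Where does the step lead? It leads to the closed ring. The path shows a reaction energy of -39.6 kcal/mol between the minima at the two ends of the path, in electronic energy at B3LYP-D3(BJ)/def2-SVP in the gas phase. The step has a reaction energy of -48.6 kcal/mol between the minima at the two ends of the path, in electronic energy at ωB97M-V/def2-TZVP//B3LYP-D3(BJ)/def2-SVP in the gas phase.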